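`COC(=O)c1cc[c:4]([O:6][C:2](C)=[S:5])cc1`

At the reactant end of the path, a benzene ring carries an ester group and, across the ring from it, the oxygen atom O6 on ring carbon C4. O6 is bonded to C2, and C2 bears a methyl group and a double bond to the sulfur atom S5. The labelled atoms thus form a chain, C4, O6, C2, S5, with the sulfur at its free end. The reaction as drawn is `COC(=O)c1cc[c:4]([O:6][C:2](C)=[S:5])cc1>>COC(=O)c1cc[c:4]([S:5][C:2](C)=[O:6])cc1`. As drawn, from left to right, this step is a 1,3 shift of an aryl group from oxygen to sulfur in O-aryl thiono compounds. On the right of the arrow, C4 carries S5, and C2 carries a double bond to O6. So C4-S5 forms and C4-O6 breaks; O6-C2 rises to a double bond and C2-S5 drops to a single bond. C2 stays bonded to O6 and to S5 on both sides of the arrow, and the methyl group stays on C2. The ester group and the six-membered ring are drawn alike on both sides. Ring carbon C4 stays in the ring; the atom it holds outside the ring is O6 on the left and S5 on the right. As drawn, the change is confined to these four labelled atoms. The two ends of the chain, C4 and S5, are the pair that has to become bonded, and the path can be followed through that distance and through C4-O6.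

For the bonds along the path, bond orders are Wiberg bond orders in the IAO basis. For the energies, unless something else is named, barriers are counted from the minimum at the reactant end of the path and given in electronic energy, in the gas phase, at B3LYP-D3(BJ)/def2-SVP. The path has a single stage. The bonds to look at are C4-S5 and C4-O6. 3% into the stretch of the path in which the bonds change, the electronic energy at B3LYP-D3(BJ)/def2-SVP in the gas phase stands at 15.5 kcal/mol above the minimum at the reactant end of the path; C4-S5 is 2.58 Å long (bond order 0.07), C4-O6 is 1.45 Å long (0.91). Where does the transition state lie? The transition state comes at 49% of the stretch of the path in which the bonds change. The same two bonds at C4 are the ones to read once more. 50% into the stretch of the path in which the bonds change, the electronic energy at B3LYP-D3(BJ)/def2-SVP in the gas phase stands at 40.0 kcal/mol above the minimum at the reactant end of the path; C4-S5 is 2.26 Å long (bond order 0.58), C4-O6 is 1.86 Å long (0.43). From the point at 50% of that stretch the energy has 50.7 kcal/mol yet to fall to the minimum at the product end of the path. The step has a reaction energy that comes to -10.7 kcal/mol in electronic energy between the minima at the two ends of the path at B3LYP-D3(BJ)/def2-SVP in the gas phase. How high is the barrier of this step? The step has to pass a barrier that comes to 40.1 kcal/mol in electronic energy above the minimum at the reactant end of the path at B3LYP-D3(BJ)/def2-SVP in the gas phase; beside it stands a barrier that comes to 41.9 kcal/mol in electronic energy above the minimum at the reactant end of the path at ωB97M-V/def2-TZVP//B3LYP-D3(BJ)/def2-SVP in the gas phase. How far has the bond change come at the transition state? The two forming and breaking bonds have made 54% of their change in bond order at the transition state, on average: by that measure (under 40% early, over 60% late) it is central; where it lies on the way, in per cent of the stretch, is another measure.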